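`FC(F)(F)c1cc[c:9](-[c:5]2nn[c:10]([SH:8])[n:2]2-[c:1]2[cH:3]c(Cl)cc[c:4]2[OH:7])cc1`

We begin with the groups flanking N2-C1, in this molecule: `FC(F)(F)c1cc[c:9](-[c:5]2nn[c:10]([SH:8])[n:2]2-[c:1]2[cH:3]c(Cl)cc[c:4]2[OH:7])cc1`. Next to the axis, C4 bears a hydroxy group, C3 bears a hydrogen, C10 bears a sulfur substituent and C5 bears an aryl ring. C1 sits in a six-membered ring between C3 and C4, and that ring also carries a chlorine. N2 sits in a five-membered ring between C5 and C10, and that ring holds three nitrogens and two carbons. C9 opens a third ring, also six-membered, with a trifluoromethyl group at its far end. The step is the passage of two joined aromatic rings through a common plane. On the board we turn the chlorine-bearing ring about N2-C1 and keep the five-membered ring still in our minds. Energies and coordinates come from OrbMol v2, which is a neural network potential. The drawing gives us the bonds and leaves the motion open, and we write our questions beside it. Which atoms meet as the rings go by? In the flat form C10 lines up with C3, and C5 with C4. How far does the twist travel from one end to the other? The twist of one ring against the other is about 65° in the form it leaves, 6° at the saddle point and about 70° in the form it reaches. At the transition state the torsion angle C10-N2-C1-C4 comes to -177°. How tightly do the atoms meet on the sulfur side? Where C10 passes C3, the nearest approach is S8···H3 at 2.17 Å. And on the aryl side? On the edge where C5 faces C4, the closest contact at the saddle point is C9···O7 at 2.56 Å. Does the framework around the axis give way during the passage? In the form it leaves N2-C1 is 1.42 Å, at the saddle point 1.45 Å, in the form it reaches 1.42 Å, and the angle C5-N2-C1 passes from 129° in the form it leaves to 132° at the saddle point and to 129° in the form it reaches. Does anything else move along with the two rings? C5-C9 turns as well on the way. The potential was built to copy ωB97M-V/def2-TZVPD. What does the passage cost, and do the two ends sit level? Gas-phase electronic energy is meant, counted from the starting form. The passage takes a climb of 22.7 kcal/mol to the saddle point. The path started from one initial conformer. The end minus the start comes to 0.0 kcal/mol, and the two count as level. Only this passage was computed, not the one that brings C10 past C4.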